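The question is which bonds change in this step and what its barrier comes to in two kinds of calculation. In `N[C:9](N)=[N:1]O[C:7](=O)[OH:4]>>N[C:9](N)([N:1]1O[C:7]1=O)[OH:4]`, C9 carries two amino groups and a double bond to N1, and N1 is joined through an unlabelled linking oxygen to C7, which bears a carbonyl oxygen and the hydroxyl oxygen O4. The steps of one class all share one pattern of changing bonds between the same elements; in this step a carbon-nitrogen bond forms, a carbon-oxygen bond forms, a carbon-oxygen bond breaks and a carbon-nitrogen double bond becomes a single bond; the members are steps that start from one molecule, taken from a public data set and computed anew. Membership goes by the changing bonds and by which of them share an atom, not by what else the molecule bears; the largest member has 9 non-hydrogen atoms.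

The reactant is an open chain with no ring in it, and C7 and C9 stand at its two ends. As drawn, C9 has three nitrogen neighbours and C7 has three oxygen neighbours, while N1 has two neighbours, C9 and the linking oxygen. The hydroxyl group changes its carbon: C7-O4 breaks and C9-O4 forms. C7-N1 forms as well, and C9-N1 drops to a single bond. At the saddle point C7, N1, C9 and O4 make up a ring of four atoms. The product holds a new three-membered ring of N1, the linking oxygen and C7, with the carbonyl oxygen on C7. N1 now bears three single bonds, and C9 bears two amino groups, the hydroxyl group and N1.

Counted from the minimum at the reactant end of the path: electronic energies, gas phase, geometries from B3LYP-D3(BJ)/def2-SVP throughout. Between B3LYP-D3(BJ)/def2-SVP and ωB97M-V/def2-TZVP this step's barrier moves by -0.9 kcal/mol: from 69.4 kcal/mol to 68.5 kcal/mol. In its class, 74 steps computed alike, the same change comes to +0.9 kcal/mol in the median and to between -3.3 kcal/mol and +3.1 kcal/mol in eight of ten: this step lies inside that span. Here the allowance outweighs the class's median move, +0.9 kcal/mol; what carries over to a next step computed alike is the barrier at B3LYP-D3(BJ)/def2-SVP plus the class's median, with an allowance of 4.2 kcal/mol, as an estimate of the barrier at ωB97M-V/def2-TZVP: eight of ten or more of the counted steps lay inside. If nothing is added, this step's barrier at B3LYP-D3(BJ)/def2-SVP is 0.9 kcal/mol off the one at ωB97M-V/def2-TZVP; the sum with the median, 70.3 kcal/mol, is 1.8 kcal/mol off, within the allowance; here the barrier at B3LYP-D3(BJ)/def2-SVP taken as it is lies nearer than the sum. This step is one of the 74 steps counted.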